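Question: for the step `CC(C)/[CH:3]=[S+:9]/[O-:2].C[C:8]#[C:4]c1ncco1>>CC(C)[C@H:3]1[S:9][O:2][C:8](C)=[C:4]1c1ncco1`, how high is the barrier, how long are the two forming bonds at the transition state, and where along the path does that transition state lie?

On seeing the structures the forecaster reasoned that C3 and O2 were two quite different ends of one dipole. It reasoned that the carbon end was soft and polarisable and would carry the bulk of the nucleophilic character, a premise that is probably mistaken, since the nucleophilic end of a sulfine is usually the oxygen. On that premise the forecaster thought that the oxygen end would form its bond more reluctantly because that bond would be weaker and the oxygen less willing to give up its charge. From this one would expect a clearly asynchronous transition state, with C3-C4 advanced and O2-C8 still long. The forecaster expected C3-C4 to be the shorter of the two distances. The forecaster judged that the oxazole ring on C4 would lower the pi-star level of the alkyne and activate it somewhat. The forecaster reasoned that the triple bond must bend at both ends and that this would keep the barrier from being low. Since bond formation would be substantial at one end and incomplete at the other, the forecaster expected a transition state neither early nor late but central.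

The step drawn here, read from left to right, is a 1,3-dipolar cycloaddition of a sulfine (a thiocarbonyl oxide) to an alkyne.

Partner A is `CC(C)/[CH:3]=[S+:9]/[O-:2]`, which bears O2, C3 and S9, and partner B is `C[C:8]#[C:4]c1ncco1`, which bears C4 and C8. The isopropyl group stands on C3, the methyl group on C8 and the oxazole ring on C4. Two bonds form, C3-C4 and O2-C8, and they close a ring of five atoms: C3, S9, O2, C8 and C4. As drawn, C3-S9 drops to a single bond and the triple bond C4-C8 drops to a double bond.

For the energies, what follows is electronic energy at ωB97M-V/def2-TZVP on geometries from B3LYP-D3(BJ)/def2-SVP in the gas phase wherever nothing else is named, with each barrier counted from the complex of the two partners. Turning to the frontier orbitals, the calculation places the HOMO of partner A at -6.7 eV at B3LYP-D3(BJ)/def2-SVP and the LUMO of partner A at -1.9 eV at B3LYP-D3(BJ)/def2-SVP. Partner B has the HOMO of partner B at -6.4 eV at B3LYP-D3(BJ)/def2-SVP and the LUMO of partner B at -1.0 eV at B3LYP-D3(BJ)/def2-SVP. Across the two partners, the gap from the HOMO of partner B to the LUMO of partner A at B3LYP-D3(BJ)/def2-SVP, 4.5 eV, is smaller than the gap from the HOMO of partner A to the LUMO of partner B at B3LYP-D3(BJ)/def2-SVP, 5.6 eV.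

The saddle point between the two ends of the path has a single imaginary frequency of 378i cm-1. Along the path the bonds change in one stage. The climb to that saddle point is a barrier in electronic energy above the complex of the two partners at ωB97M-V/def2-TZVP//B3LYP-D3(BJ)/def2-SVP in the gas phase that comes to 24.9 kcal/mol. The blind forecast of 22.0 kcal/mol for the barrier in electronic energy above the complex of the two partners at ωB97M-V/def2-TZVP//B3LYP-D3(BJ)/def2-SVP in the gas phase came out 2.9 kcal/mol too low. The path as a whole has a reaction energy of -52.2 kcal/mol in electronic energy between the minima at the two ends of the path at ωB97M-V/def2-TZVP//B3LYP-D3(BJ)/def2-SVP in the gas phase.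

Now the geometry. For the carbon-carbon bond the calculation sets a C3-C4 distance of 1.52 Å at the product end of the path beside a C3-C4 distance of 2.35 Å at the transition state. The forecast of 2.15 Å for C3-C4 came out 0.20 Å too short. On the oxygen side the optimised structure pairs an O2-C8 distance of 1.35 Å at the product end of the path with an O2-C8 distance of 2.07 Å at the transition state. The forecast of 2.45 Å for O2-C8 came out 0.38 Å too long. The forecast that C3-C4 would be the shorter distance does not hold.

The remaining question concerns the position along the path, and here the bond orders are of Wiberg's kind, in the IAO basis and the charges are IAO charges, at B3LYP-D3(BJ)/def2-SVP. The forming bonds show a C3-C4 bond order of 0.29 at the transition state and an O2-C8 bond order of 0.32. The three other bonds of the ring show a C3-S9 bond order of 1.39, a C4-C8 bond order of 2.32 and an S9-O2 bond order of 1.13. C3-C4 has covered 29% of the way to its product bond order, and O2-C8 has covered 29% of the way to its product bond order. C3-C4 and O2-C8 are about equally far along at the transition state, with a synchronicity of 0.99 at the transition state. The forecast that C3-C4 would be ahead does not hold: the transition state is more synchronous than expected. Of the stretching of the two forming bonds in the imaginary mode, C3-C4 makes up 42%. The two forming bonds have made 29% of their change in bond order on average at the transition state. The blind forecast that the transition state would be central does not hold: the transition state is early.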